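What happens to the atoms in this rearrangement of a sulfur compound, and what do I keep in mind when I quote the reaction energy of the step?

Start with the groups as drawn in `FC(F)(F)[C:9]#[C:3][CH2:1][O:4][S:8]Cc1ccccc1>>FC(F)(F)[C:9](=[C:3]=[CH2:1])[S@:8](Cc1ccccc1)=[O:4]`: a trifluoromethyl group sits on C9, a benzyl group sits on S8, and C1 is a methylene carbon.

As drawn, from left to right, this step is a [2,3]-sigmatropic rearrangement of a propargylic sulfenate to an allenyl sulfoxide.

On the left stands `FC(F)(F)[C:9]#[C:3][CH2:1][O:4][S:8]Cc1ccccc1`, a single molecule, the sulfenate. Its sulfur S8 is tied through O4 to the methylene carbon C1, and C1 is attached to one end of the triple bond, at C3. The other end of that triple bond, C9, is the carbon with the trifluoromethyl group.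

On the right stands `[CH2:1]=[C:3]=[C:9]([S@@:8](=[O:4])Cc1ccccc1)C(F)(F)F`, again a single molecule, the allenyl sulfoxide. One new bond appears on this side: C9-S8 forms, so the sulfur lands on the carbon that holds the trifluoromethyl group. One bond is gone: C1-O4 breaks, which leaves the oxygen on sulfur alone.

The drawing changes at three more places. C3-C1 rises to a double bond, and O4-S8 rises to a double bond. C9-C3, drawn triple on the left, is drawn double on the right. The three carbons C1, C3 and C9 make up the allene, with C1 as its methylene end.

S8 is drawn as a stereocentre in the sulfoxide. At the transition state, the reacting atoms C9, C3, C1, O4 and S8 form a ring of five atoms.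

Each reaction energy is the difference between the reactant and the product, each at its lowest located minimum: what the product side has, less what the reactant side has; the geometries, the harmonic frequencies and the energies all come from one level, B3LYP-D3(BJ)/def2-SVP in the gas phase; the class is one in which one molecule becomes another. A correction of -1.1 kcal/mol leads from this step's reaction energy of -1.1 kcal/mol in electronic energy to -2.2 kcal/mol with zero-point energy. The correction is a change in zero-point energy, the energy that every vibration keeps even at absolute zero: as many molecules leave as entered, and what changes is how stiff the vibrations are. Leaving the class aside and counting all 14,077 computed steps in which one molecule becomes another, none larger than 26 non-hydrogen atoms, the median of the corrections is 0.0 kcal/mol and four in five fall between -0.9 kcal/mol and +1.8 kcal/mol; for any such step of a class not counted here the electronic reaction energy stands as the estimate; margin 1.8 kcal/mol. Set apart as this class, 89 counted steps show a median correction of -1.0 kcal/mol, with -1.2 kcal/mol to -0.4 kcal/mol for four in five; this step lies inside that range. To estimate the reaction energy with zero-point energy of a further step of this class, take 1.0 kcal/mol off its electronic reaction energy and allow 0.6 kcal/mol (how far that range reaches from its median); both margins are on the correction between the two kinds of energy, neither on the level's own error. Worked on this step, the rule by the count of molecules keeps -1.1 kcal/mol; computed: -2.2 kcal/mol; 1.1 kcal/mol apart, inside the count's margin of 1.8 kcal/mol. By the class's rule the estimate is -1.1 kcal/mol less 1.0 kcal/mol, or -2.1 kcal/mol: a gap of 0.1 kcal/mol to the computed -2.2 kcal/mol, inside that rule's margin of 0.6 kcal/mol; the nearer estimate is the class's. The def2-SVP basis is too small for the bonds of oxidised sulfur. B3LYP-D3(BJ)/def2-SVP puts this step's electronic reaction energy too high: on the same geometries ωB97M-V/def2-TZVP gives -8.3 kcal/mol.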